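When we quote the barrier for this step, which number do we mean?

Good question, and the drawing comes before any number: `CC(C)C[C@@H:7]1[CH:9]=[CH:4][CH2:3][S@:8](=O)[O:1]1>>CC(C)C/[CH:7]=[CH:9]\[CH:4]=[CH2:3].O=[S:8]=[O:1]`. On the left stands a six-membered ring of O1, S8, C3, C4, C9 and C7. An isobutyl chain and a hydrogen sit on C7, the one ring carbon bonded to O1. S8 carries a second oxygen outside the ring, and C3 is a methylene group bonded to S8. C4 and C9 share the ring's double bond, and C9 stands next to C7. Reading across the arrow, C3-S8 and C7-O1 break. C3-C4 rises to a double bond, C9-C7 rises to a double bond, C4-C9 drops to a single bond, and O1-S8 rises to a double bond. As drawn, from left to right, this step is a retro-hetero-Diels-Alder loss of sulfur dioxide from a sultine to a diene.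

What would one guess from these structures alone? The forecaster judged the carbon-sulfur bond to be weak and easy to break. It thought the carbon-oxygen bond at C7 would be weakened by alkyl donation and by allylic character. The forecaster concluded that the ring should open readily. It reasoned that the fragmentation would run uphill in electronic energy because sigma bonds would be traded for pi bonds. It expected the gain in conjugation to compensate only in part. It thought the cis diene would pay a further cost for its inside isobutyl group.

Now we can put an energy on the climb. Unless something else is named, an energy here is an electronic energy at ωB97M-V/def2-TZVP on geometries from B3LYP-D3(BJ)/def2-SVP in the gas phase, and a barrier is counted from the reactant at its lowest located minimum. On that footing the calculation gives a barrier of 28.9 kcal/mol in electronic energy above the reactant at its lowest located minimum at ωB97M-V/def2-TZVP//B3LYP-D3(BJ)/def2-SVP in the gas phase. As for the height of the climb, the blind forecast of 26.0 kcal/mol for the barrier in electronic energy above the reactant at its lowest located minimum at ωB97M-V/def2-TZVP//B3LYP-D3(BJ)/def2-SVP in the gas phase lies 2.9 kcal/mol under the calculated value.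

Now hold the geometries still and change the level. On the geometries optimised at B3LYP-D3(BJ)/def2-SVP, the saddle point's and those of the minima on both sides, the barrier in electronic energy above the reactant at its lowest located minimum in the gas phase comes to 21.3 kcal/mol at B3LYP-D3(BJ)/def2-SVP, 22.6 kcal/mol at B3LYP/6-31G(d), 31.2 kcal/mol at M06-2X/6-311+G(d,p), 32.1 kcal/mol at M06-2X/6-31G(d) and 28.9 kcal/mol at ωB97M-V/def2-TZVP. Each of these can be set beside the level that supplied the geometries. Set against B3LYP-D3(BJ)/def2-SVP, B3LYP/6-31G(d)//B3LYP-D3(BJ)/def2-SVP raises the barrier, counted from the reactant at its lowest located minimum, by 1.3 kcal/mol, both in electronic energy in the gas phase. Next in the comparison, set against B3LYP-D3(BJ)/def2-SVP, M06-2X/6-311+G(d,p)//B3LYP-D3(BJ)/def2-SVP raises the barrier, counted from the reactant at its lowest located minimum, by 9.9 kcal/mol, both in electronic energy in the gas phase. Finally, set against B3LYP-D3(BJ)/def2-SVP, M06-2X/6-31G(d)//B3LYP-D3(BJ)/def2-SVP raises the barrier, counted from the reactant at its lowest located minimum, by 10.8 kcal/mol, both in electronic energy in the gas phase.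

That leaves the place where the step leads. The step ends with a 5.0 kcal/mol reaction energy in electronic energy between the minima at the two ends of the path at ωB97M-V/def2-TZVP//B3LYP-D3(BJ)/def2-SVP in the gas phase. The path also shows a 6.3 kcal/mol reaction energy in electronic energy between the minima at the two ends of the path at B3LYP-D3(BJ)/def2-SVP in the gas phase. The calculation reports an 8.4 kcal/mol reaction energy in electronic energy between the separate, relaxed molecules of the two sides at ωB97M-V/def2-TZVP//B3LYP-D3(BJ)/def2-SVP in the gas phase. The blind forecast of 12.0 kcal/mol for the reaction energy in electronic energy between the separate, relaxed molecules of the two sides at ωB97M-V/def2-TZVP//B3LYP-D3(BJ)/def2-SVP in the gas phase lies 3.6 kcal/mol over the calculated value. This step's numbers are for its exo transition state.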